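Two groups flank the nitrogen here, a vinyl group and a formyl group, and one hydrogen sits on it as well: `C=[CH:5][NH:9][CH:6]=[O:2]>>[H]/[N:9]=[CH:6]/[O:2][CH:5]=C`. This step is classed by the bonds that change in it: a carbon-oxygen bond forms, a carbon-nitrogen bond breaks, a carbon-nitrogen single bond becomes a double bond and a carbon-oxygen double bond becomes a single bond; the other members are steps that start from one molecule, taken from two public data sets and computed anew, that share this pattern. For the class it counts which bonds change and which of them share an atom, nothing else in the molecule; no member has more than 10 non-hydrogen atoms. Label by label: C5 is the inner vinyl carbon, bearing one hydrogen and the double bond to the terminal methylene carbon, which has no label of its own. C6 is the formyl carbon, also with one hydrogen, and O2 is its oxygen, the sole oxygen in the molecule. N9 is the amide nitrogen of this formamide, joined to both C5 and C6. On the C5 side, N9-C5 breaks and C5-O2 forms. Around C6, N9-C6 rises to a double bond and C6-O2 drops to a single bond. At the saddle point, C5, N9, C6 and O2 form a ring of four atoms. The product is an imidate: O2 bears the vinyl group and links it to C6, while N9, with its hydrogen, is an imine nitrogen with C6 as its one carbon neighbour. In this class one molecule passes through the saddle point; its barriers here are measured from the minimum at the reactant end of the path, at B3LYP-D3(BJ)/def2-SVP, gas phase, on that level's own geometries and harmonic frequencies. No vibration is ever at rest; what all of them keep at absolute zero is the zero-point energy, and its change enters the barrier. -2.6 kcal/mol: that is the correction of this step, whose barrier is 69.7 kcal/mol in electronic energy and 67.1 kcal/mol with zero-point energy. Counted over 111 of the class's steps, the correction has a median of -2.5 kcal/mol; the middle four fifths reach from -2.8 kcal/mol to -1.6 kcal/mol; the step told here lies inside that range. With 2.5 kcal/mol taken off, the electronic barrier met the barrier with zero-point energy within 0.9 kcal/mol in at least four of five counted steps; the same serves for a further step of the class. On this step the rule predicts 67.2 kcal/mol, the calculation finds 67.1 kcal/mol, 0.1 kcal/mol away, inside the margin.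

How often such an estimate holds was counted on some computed cases of the class; for further cases it may hold less often.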